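Which bonds change in this step, and what can be said about its barrier?

Look at what sits on and next to the reacting atoms in the drawing: `C/[N:9]=[CH:2]/[C:4](C(F)(F)F)=[CH:1]\[O:3][C:8](C)=O>>C[N:9](/[CH:2]=[C:4](/C(F)(F)F)[CH:1]=[O:3])[C:8](C)=O`. The step drawn here, read from left to right, is a 1,5-shift of an acyl group from oxygen to nitrogen.

In the reactant, N9 is an imine nitrogen: it carries a methyl group and a double bond to C2, a carbon with one hydrogen. C2 is joined to C4, which bears the trifluoromethyl group and a double bond to C1. C1 has one hydrogen and holds O3, and O3 carries the acetyl group through C8, a carbonyl carbon with its own methyl group. C8 passes from O3 to N9: the N9-C8 bond forms and the O3-C8 bond breaks. Along the chain between them, C2-C4 rises to a double bond, C1-O3 rises to a double bond, N9-C2 drops to a single bond and C4-C1 drops to a single bond. In the product, N9 is an amide nitrogen with three carbon neighbours, and C1 is an aldehyde carbon.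

Every barrier here is an electronic energy at B3LYP-D3(BJ)/def2-SVP; a solvent model enters by single points alone, on the geometries optimised in the gas phase; the zero of every barrier is the reactant at its lowest located minimum. The barrier of this step is 8.0 kcal/mol in the gas phase, 6.4 kcal/mol in a conductor-like polarizable continuum model of acetonitrile; that makes a shift of -1.6 kcal/mol. Taking the 155 counted steps of the class together, the shift of the barrier has -1.8 kcal/mol as its median and -2.9 kcal/mol to -0.5 kcal/mol as the span of eight in ten; this step is one of the counted; it lies within that span. When a further step of the class is taken up, the barrier in the conductor-like model of acetonitrile is estimated as the one in the gas phase less 1.8 kcal/mol; that estimate has a margin of 1.3 kcal/mol, the span's greatest distance from the median; the margin takes up the spread of the shift: how near a continuum model comes to a real solvent is another matter; at 1.3 kcal/mol the margin is over half of the median's 1.8 kcal/mol: the rule says which way the barrier shifts rather than how far. This step's barrier by the rule is 8.0 kcal/mol less 1.8 kcal/mol, which is 6.2 kcal/mol, while the conductor-like model of acetonitrile gives 6.4 kcal/mol, and that leaves 0.2 kcal/mol, inside the margin; had nothing been taken off, 1.6 kcal/mol would lie between the two.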